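Let us start with what stands on the board. The dipole is `Cl[C:5]#[N+:3][O-:8]`: three atoms in a row, C5, N3 and O8, with a chlorine on C5, a formal positive charge on N3 and a formal negative charge on O8. The alkene is `C[C:1](C)=[CH2:9]`: C1 carries both methyl groups, and C9 is a bare methylene end.

The two molecules can meet in two orientations, and either way a ring of five atoms closes. On the substituted carbon at carbon path, C5-C1 forms and O8-C9 forms, which leads to `C[C:1]1(C)[CH2:9][O:8][N:3]=[C:5]1Cl`. On the substituted carbon at oxygen path, C5-C9 forms and O8-C1 forms, which leads to `CC1(C)CC(Cl)=NO1`. The whole fork is a matter of which alkene carbon meets the chlorine-bearing carbon.

What would one say from the structures alone? The forecaster reasoned that the two methyl groups would push electron density into the double bond and put the larger lobe of its filled orbital on the methylene end. It reasoned that the empty orbital of the dipole would be concentrated on its carbon end, so that the best overlap should pair that carbon with the methylene. The forecaster argued that space would point the same way, since the chlorine-bearing carbon would otherwise have to approach the carbon with two methyl groups. The forecaster expected that the substituted carbon at oxygen path would have the lower barrier, and it thought that the two arguments together should give a clear gap.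

Now we go to the saddle points, geometry before energy. On the one path the optimised structure shows 2.30 Å for C5-C1 and 2.39 Å for O8-C9 at the transition state of the substituted carbon at carbon path. On the other path we find 2.29 Å for C5-C9 and 2.55 Å for O8-C1 at the transition state of the substituted carbon at oxygen path. To ask how far these bonds have come we need a measure: the bond orders are of Wiberg's kind, in the IAO basis, at B3LYP-D3(BJ)/def2-SVP. With C1 at the dipole carbon, C5-C1 stands at 25% of its change in bond order at the transition state of the substituted carbon at carbon path, and O8-C9 stands at 22% of its change in bond order. With C1 at the dipole oxygen, C5-C9 stands at 23% of its change in bond order at the transition state of the substituted carbon at oxygen path, and O8-C1 stands at 16% of its change in bond order. As for the place of the saddle points along the way, the transition state is early in both paths.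

Next the heights, and a convention for them: unless something else is named, an energy here is an electronic energy at ωB97M-V/def2-TZVP on geometries from B3LYP-D3(BJ)/def2-SVP in the gas phase, and a barrier is counted from the separated molecules. On the order of the two barriers, the blind forecast that the substituted carbon at oxygen path would have the lower barrier holds: the barrier in electronic energy above the separated molecules at ωB97M-V/def2-TZVP//B3LYP-D3(BJ)/def2-SVP in the gas phase on the substituted carbon at oxygen path, 8.6 kcal/mol, is lower than that on the substituted carbon at carbon path, 11.9 kcal/mol. In the calculation, the substituted carbon at oxygen path is favoured over the substituted carbon at carbon path, of the paths computed. For the distance between them, the barrier in electronic energy above the separated molecules at ωB97M-V/def2-TZVP//B3LYP-D3(BJ)/def2-SVP in the gas phase of the substituted carbon at oxygen path lies 3.3 kcal/mol below that of the substituted carbon at carbon path. The blind forecast of 3.5 kcal/mol for the gap by which the substituted carbon at oxygen path would lie below the other, both barriers taken in electronic energy above the separated molecules at ωB97M-V/def2-TZVP//B3LYP-D3(BJ)/def2-SVP in the gas phase, came out 0.2 kcal/mol too large, which counts as a hit.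

Two side views remain. On the product side, the reaction energy in electronic energy between the separate, relaxed molecules of the two sides at ωB97M-V/def2-TZVP//B3LYP-D3(BJ)/def2-SVP in the gas phase on the substituted carbon at oxygen path, -63.7 kcal/mol, is lower than that on the substituted carbon at carbon path, -59.5 kcal/mol. And at the level of the geometries themselves, the barrier in electronic energy above the separated molecules at B3LYP-D3(BJ)/def2-SVP in the gas phase on the substituted carbon at carbon path, 6.4 kcal/mol, is higher than that on the substituted carbon at oxygen path, 3.6 kcal/mol.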